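Question: what happens, bond by bond and in energy, along the path of `C[CH:4]=[N+:1]=[N-:9].N#CC[C:2]#[CH:7]>>C[C@@H:4]1[N:1]=[N:9][CH:7]=[C:2]1CC#N`?

Start with the structures. In `C[CH:4]=[N+:1]=[N-:9]` C4 carries a methyl group and one hydrogen and is doubly bonded to N1, and N1 is joined to the terminal atom N9. The three atoms C4, N1 and N9 form a chain. In `N#CC[C:2]#[CH:7]` the triple bond runs between C2 and C7. C7 is the terminal carbon and bears one hydrogen; C2 bears a methylene group, and that methylene group bears the cyano group. The drawn product `C[C@@H:4]1[N:1]=[N:9][CH:7]=[C:2]1CC#N` is a five-membered ring. Going round it one meets C4, N1, N9, C7 and C2. C4 keeps its methyl group and its hydrogen, C7 keeps its hydrogen, and C2 keeps the methylene group with the cyano group. Two new bonds close the ring: C4-C2 forms and N9-C7 forms. C4-N1 drops to a single bond. C2-C7, drawn triple on the left, is drawn double on the right.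

The step drawn here, read from left to right, is a 1,3-dipolar cycloaddition of a diazo compound to an alkyne.

For the numbers that come now, unless something else is named, an energy here is an electronic energy at B3LYP-D3(BJ)/def2-SVP in the gas phase and a barrier is counted from the complex of the two partners. In the same way, by bond order is meant the Wiberg bond order in the IAO basis, by charge the IAO charge. The path runs in one stage.

Where on the path does the transition state lie? 31% of the stretch of the path in which the bonds change lies before the transition state. The bonds to read are C4-C2 and N9-C7: at 31% of the stretch of the path in which the bonds change, the electronic energy at B3LYP-D3(BJ)/def2-SVP in the gas phase is 14.5 kcal/mol above the complex of the two partners, with C4-C2 at 2.27 Å (bond order 0.29), N9-C7 at 2.32 Å (0.26).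

How high is the transition state above the complex? The climb comes out as a 14.5 kcal/mol barrier at B3LYP-D3(BJ)/def2-SVP in the gas phase, in electronic energy, above the complex of the two partners. Beside it stands a 16.2 kcal/mol barrier at ωB97M-V/def2-TZVP//B3LYP-D3(BJ)/def2-SVP in the gas phase, in electronic energy, above the complex of the two partners.

How far have the forming bonds come at the transition state? Early or late is judged here by the bond orders: on average the two forming bonds have come 26% of their way at the transition state (early under 40%, late over 60%), which makes it early; the place on the way, in per cent of the stretch, is a second measure.

Next come C4, C2, N9 and C7 once more: at 98% of the stretch of the path in which the bonds change, the electronic energy at B3LYP-D3(BJ)/def2-SVP in the gas phase is 44.6 kcal/mol below the complex of the two partners, with C4-C2 at 1.53 Å (bond order 0.98), N9-C7 at 1.57 Å (1.00).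

The point at 98% of that stretch is not the path's end: its energy stands 7.5 kcal/mol above the minimum at the product end of the path. For the step as a whole the calculation finds a -52.1 kcal/mol reaction energy at B3LYP-D3(BJ)/def2-SVP in the gas phase, in electronic energy, between the minima at the two ends of the path.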